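What sits on the reacting atoms? The starting ring is `C[C:1]1=[C:5](c2c(F)c(F)c(F)c(F)c2F)[CH2:7][O:4][S@:6](=O)[CH2:9]1`. It has six members: C1, C5, C7, O4, S6 and C9. A methyl group stands on C1 and a pentafluorophenyl group on C5, and these two carbons share the ring's double bond. C7 and C9 are methylene carbons. C7 is bonded to the ring oxygen O4, and C9 is bonded to S6. S6 also carries a second oxygen outside the ring, drawn with a double bond.

Which bonds change? The reaction as drawn is `C[C:1]1=[C:5](c2c(F)c(F)c(F)c(F)c2F)[CH2:7][O:4][S@:6](=O)[CH2:9]1>>C[C:1]([C:5](c1c(F)c(F)c(F)c(F)c1F)=[CH2:7])=[CH2:9].O=[S:6]=[O:4]`. Two bonds break, C9-S6 and C7-O4. C1-C5 drops to a single bond, C9-C1 rises to a double bond and C5-C7 rises to a double bond. O4-S6 rises to a double bond as well. The products are the diene `C=C(C)C(=C)c1c(F)c(F)c(F)c(F)c1F` and sulfur dioxide, `O=S=O`.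

Where do the two paths part? Their bonds are the same, and they go by the names endo and exo. The endo path starts from the ring above. The exo path starts from `C[C:1]1=[C:5](c2c(F)c(F)c(F)c(F)c2F)[CH2:7][O:4][S@@:6](=O)[CH2:9]1`, drawn with the opposite configuration at S6. The two drawings are mirror images, and either enantiomer can take either path.

What might separate them? The forecaster reasoned that the pentafluorophenyl group would twist in both paths and would do little to tell them apart. The forecaster expected that on the endo path the outer oxygen and the lone pair of S6 would lie over the emerging diene and gain a stabilising overlap, though it was mistaken to put both there, as the lone pair points away when that oxygen lies over the diene. On the exo path the lone pair should be forced toward the diene and suffer a repulsion. The forecaster expected that the endo transition state would lie below the exo one, and it judged the width of the gap as well.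

Barriers are counted from the reactant at its lowest located minimum; unless something else is named they are given in electronic energy, in the gas phase, at ωB97M-V/def2-TZVP//B3LYP-D3(BJ)/def2-SVP. On the order of the two paths, the blind forecast that the endo path would have the lower barrier holds: the barrier in electronic energy above the reactant at its lowest located minimum at ωB97M-V/def2-TZVP//B3LYP-D3(BJ)/def2-SVP in the gas phase on the endo path, 24.9 kcal/mol, is lower than that on the exo path, 27.7 kcal/mol. The blind forecast of 2.0 kcal/mol for the gap by which the endo path would lie below the other, both barriers taken in electronic energy above the reactant at its lowest located minimum at ωB97M-V/def2-TZVP//B3LYP-D3(BJ)/def2-SVP in the gas phase, came out 0.8 kcal/mol too small, which counts as a hit.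

How do the two barriers stand side by side? The barrier in electronic energy above the reactant at its lowest located minimum at ωB97M-V/def2-TZVP//B3LYP-D3(BJ)/def2-SVP in the gas phase of the endo path lies 2.8 kcal/mol below that of the exo path. The endo path is favoured over the exo path, of the paths computed.

What do the two saddle points look like? On both paths the reacting atoms form a ring of six atoms. The endo structure shows 2.27 Å for C9-S6 and 1.95 Å for C7-O4 at the endo transition state. The exo structure shows 2.32 Å for C9-S6 and 1.97 Å for C7-O4 at the exo transition state. Set side by side, C9-S6 at the exo transition state, 2.32 Å, is longer than that bond at the endo transition state, 2.27 Å.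

How far have the bonds come at these points? The bond orders are of Wiberg's kind, in the IAO basis, at B3LYP-D3(BJ)/def2-SVP. The two paths are about the same in the C7-O4 distance, the share of its change in bond order that C9-S6 has made and the share of its change in bond order that C7-O4 has made, all at the transition state. For the position along the path, the transition state is central in both paths.

What about the two ends of the reaction? Both paths lead to the same pair of molecules, the diene and sulfur dioxide. The reaction energy in electronic energy between the separate, relaxed molecules of the two sides at ωB97M-V/def2-TZVP//B3LYP-D3(BJ)/def2-SVP in the gas phase on the exo path, 10.6 kcal/mol, and that on the endo path, 10.6 kcal/mol, are about the same.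

One more pair of barriers remains, taken with the method of the optimised structures themselves. The barrier in electronic energy above the reactant at its lowest located minimum at B3LYP-D3(BJ)/def2-SVP in the gas phase on the exo path, 22.8 kcal/mol, is higher than that on the endo path, 20.5 kcal/mol.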